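`CN(C)[C:8]([O:7][CH2:2][C:9](C1CC1)=[CH2:4])=[S:5]`

Look at the ring of six atoms in which the bonds change, S5, C8, O7, C2, C9 and C4, and read them off the reaction as drawn: `CN(C)[C:8]([O:7][CH2:2][C:9](C1CC1)=[CH2:4])=[S:5]>>CN(C)[C:8](=[O:7])[S:5][CH2:4][C:9](C1CC1)=[CH2:2]`. As drawn, from left to right, this step is a [3,3] rearrangement of an O-allylic thiono compound to the S-allylic thiolo compound, drawn as one step.

What do you have on the left? A thiocarbonyl group, with S5 double-bonded to C8, and O7 joining C8 to the methylene carbon C2. C2 is bonded to C9, whose double bond runs to the methylene end C4.

Which bond is new on the right? S5-C4 forms, joining the sulfur to the carbon at the far end of the chain. Which bond is gone? O7-C2 breaks, and the oxygen parts from its carbon. What happens to the bonds between those two? C8-O7 rises to a double bond, and S5-C8 drops to a single bond. On the other arc of the ring, C2-C9 rises to a double bond, and C9-C4 drops to a single bond.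

What, then, is the molecule on the right? It is an isomer of the one on the left: you now have a carbonyl group at C8, sulfur as the link to the carbon chain, and C2 as the methylene end.

What else sits at the reacting atoms? C8 bears a dimethylamino group, and C9 bears a cyclopropyl group.

Geometries, harmonic frequencies and energies are all computed at B3LYP-D3(BJ)/def2-SVP in the gas phase; the two reaction energies told here are taken between the reactant and the product, each at its lowest located minimum, as the product side's energy less the reactant side's; in this class one molecule becomes another. The electronic reaction energy of this step, -11.9 kcal/mol, becomes -12.6 kcal/mol with zero-point energy: the correction amounts to -0.7 kcal/mol. The correction is a change in zero-point energy, the energy that every vibration keeps even at absolute zero: no molecule is gained or lost here, so the correction reflects stiffer or softer vibrations, not more or fewer of them. Taking every class together, over 14,077 computed steps in which one molecule becomes another, none larger than 26 non-hydrogen atoms, the corrections have their median at 0.0 kcal/mol; -0.9 kcal/mol to +1.8 kcal/mol holds four in five; a step of an unknown class can go by its electronic reaction energy alone, give or take 1.8 kcal/mol. Counting this class alone, 344 steps give a median correction of -0.8 kcal/mol, four in five between -1.0 kcal/mol and -0.7 kcal/mol; this step lies at the upper end of that range. To estimate the reaction energy with zero-point energy of a further step of this class, take 0.8 kcal/mol off its electronic reaction energy and allow 0.2 kcal/mol, that range's farthest reach from its median; it is the correction's spread that the margin measures: how accurate the reaction energy is at this level is another matter. Here the rule by the count of molecules leaves -11.9 kcal/mol as it stands, and the calculation gives -12.6 kcal/mol: a gap of 0.7 kcal/mol, inside that rule's margin of 1.8 kcal/mol. With the class's median instead, -11.9 kcal/mol less 0.8 kcal/mol makes -12.7 kcal/mol, 0.1 kcal/mol away from the computed -12.6 kcal/mol, inside the class's margin of 0.2 kcal/mol; the nearer estimate is the class's.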